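As drawn, the step is `[BH3-:5][NH3+:9].Cc1ccc(/[CH:3]=[N:7]/C)cc1>>[BH2:5][NH2:9].Cc1ccc([CH2:3][NH:7]C)cc1`.

The step drawn here, read from left to right, is a transfer of two hydrogens from an amine borane to an imine.

C3 of the imine `C/[N:7]=[CH:3]/c1ccc(C)cc1` carries one hydrogen and the benzene ring, and a methyl group stands on that ring in the para position to C3. N7, doubly bonded to C3, carries a methyl group and no hydrogen. The amine borane `[BH3-:5][NH3+:9]` has three hydrogens on B5, among them H5, and three on N9, among them H9; B5 bears a formal negative charge and N9 a formal positive one. Two molecules stand on the product side. One is the amine `C[NH:7][CH2:3]c1ccc(C)cc1`, in which C3 carries two hydrogens and N7 carries the former H9 beside its methyl group and C3. The other is `[BH2:5][NH2:9]`, with two hydrogens on each of B5 and N9 and no formal charge on either atom. Two bonds form, H5-C3 and H9-N7, and two break, B5-H5 and H9-N9. C3-N7 drops to a single bond.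

One set of geometries, optimised at B3LYP-D3(BJ)/def2-SVP, serves both levels; reaction energies are differences between the separate, relaxed molecules of the two sides; the comparison is of electronic energies in the gas phase. The reaction energy of this step is -25.6 kcal/mol at M06-2X/def2-TZVP, -24.8 kcal/mol at ωB97M-V/def2-TZVP, a shift of +0.8 kcal/mol. For this class (127 counted steps), the same change of level shifts the reaction energy by +1.2 kcal/mol in the median, by +0.8 kcal/mol to +1.6 kcal/mol in eight of ten; this step, one of those counted, lies at the lower end of that span. For a further step in this class, its reaction energy at M06-2X/def2-TZVP plus 1.2 kcal/mol stands for the one at ωB97M-V/def2-TZVP, usually to within 0.4 kcal/mol, that span's farthest reach from its median; such a margin covers the move from one level to the other and says nothing of the error left at the second. On this step: -25.6 kcal/mol plus 1.2 kcal/mol gives -24.4 kcal/mol, against -24.8 kcal/mol at ωB97M-V/def2-TZVP, 0.4 kcal/mol away, inside the margin.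

How often such an estimate holds was counted on some computed cases of the class; for further cases it may hold less often.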